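Two bonds have to break in `COC(=O)C[C:3]1([O:7]C(C)C)[N:1]=[N:6]1>>COC(=O)C[C:3][O:7]C(C)C.[N:1]#[N:6]`, C3-N1 and C3-N6, and no new bond between separate atoms forms. The step drawn here, read from left to right, is a loss of dinitrogen from a diazirine to a carbene.

As drawn, C3 is the carbon of a three-membered ring closed by N1 and N6. Outside the ring it carries O7 of the isopropoxy group and a methylene carbon that leads on to the methyl ester. N1-N6 is drawn double in the ring and triple in the departing dinitrogen. With both ring bonds to C3 broken, that carbon keeps two neighbours, O7 and the methylene carbon.

How high is the saddle point between this ring and the carbene? And when one figure is quoted for that height, what exactly does it stand for? How far do the figures for one and the same saddle point spread across kinds of energy, levels and media?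

Here the level is ωB97M-V/def2-TZVP//B3LYP-D3(BJ)/def2-SVP in the gas phase, energies are told in electronic energy and a barrier is measured from the reactant at its lowest located minimum, save where something else is named. On that footing the calculation places the saddle point at a barrier of 29.9 kcal/mol above the reactant at its lowest located minimum, in electronic energy at ωB97M-V/def2-TZVP//B3LYP-D3(BJ)/def2-SVP in the gas phase.

The bare electronic figure is only the starting point for the other kinds of energy. Next in line stands a barrier of 28.2 kcal/mol above the reactant at its lowest located minimum, in electronic energy with zero-point energy at ωB97M-V/def2-TZVP//B3LYP-D3(BJ)/def2-SVP in the gas phase. The enthalpy of activation is the difference in enthalpy between the saddle point and the reactant, the heat taken up at constant pressure in reaching that point. For this step the calculation arrives at a barrier of 28.3 kcal/mol above the reactant at its lowest located minimum, in enthalpy at ωB97M-V/def2-TZVP//B3LYP-D3(BJ)/def2-SVP in the gas phase. One kind further on, the diazirine faces a barrier of 29.0 kcal/mol above the reactant at its lowest located minimum, in free energy (harmonic, 1 atm) at ωB97M-V/def2-TZVP//B3LYP-D3(BJ)/def2-SVP in the gas phase. A further choice concerns the low modes, and with that treatment the step has a barrier of 28.4 kcal/mol above the reactant at its lowest located minimum, in free energy (low modes after Grimme, 1 atm) at ωB97M-V/def2-TZVP//B3LYP-D3(BJ)/def2-SVP in the gas phase. The standard state is the last choice of this kind: the computed values are a barrier of 29.0 kcal/mol above the reactant at its lowest located minimum, in free energy (harmonic, 1 M) at ωB97M-V/def2-TZVP//B3LYP-D3(BJ)/def2-SVP in the gas phase and a barrier of 28.4 kcal/mol above the reactant at its lowest located minimum, in free energy (low modes after Grimme, 1 M) at ωB97M-V/def2-TZVP//B3LYP-D3(BJ)/def2-SVP in the gas phase.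

What do other levels make of the same structures? In electronic energy once again, keeping the structures of the saddle point and of the minima on both sides as B3LYP-D3(BJ)/def2-SVP gave them, the barrier in electronic energy above the reactant at its lowest located minimum in the gas phase is 26.1 kcal/mol at B3LYP-D3(BJ)/def2-SVP, 32.4 kcal/mol at M06-2X/6-311+G(d,p), 30.8 kcal/mol at ωB97X-D/6-311+G(d,p) and 29.9 kcal/mol at ωB97M-V/def2-TZVP. Set against the level of the geometry itself, two of these stand out in the comparison. For one, in electronic energy in the gas phase, the change from B3LYP-D3(BJ)/def2-SVP to M06-2X/6-311+G(d,p)//B3LYP-D3(BJ)/def2-SVP raises the barrier, counted from the reactant at its lowest located minimum, by 6.3 kcal/mol. For the other, in electronic energy in the gas phase, the change from B3LYP-D3(BJ)/def2-SVP to ωB97X-D/6-311+G(d,p)//B3LYP-D3(BJ)/def2-SVP raises the barrier, counted from the reactant at its lowest located minimum, by 4.7 kcal/mol.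

What happens when a continuum surrounds the molecule? Going from the gas phase to a conductor-like polarizable continuum model of acetonitrile at B3LYP-D3(BJ)/def2-SVP, in electronic energy, moves the barrier, counted from the reactant at its lowest located minimum, by 0.0 kcal/mol: the two values count as about the same, and going from the gas phase to the SMD (solvation model based on density) continuum model of acetonitrile at B3LYP-D3(BJ)/def2-SVP, in electronic energy, moves the barrier, counted from the reactant at its lowest located minimum, by 0.3 kcal/mol: the two values count as about the same. Turning to the other solvent, going from the gas phase to a conductor-like polarizable continuum model of toluene at B3LYP-D3(BJ)/def2-SVP, in electronic energy, moves the barrier, counted from the reactant at its lowest located minimum, by 0.1 kcal/mol: the two values count as about the same, and going from the gas phase to the SMD (solvation model based on density) continuum model of toluene at B3LYP-D3(BJ)/def2-SVP, in electronic energy, moves the barrier, counted from the reactant at its lowest located minimum, by 0.1 kcal/mol: the two values count as about the same.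

Past the saddle point stand the carbene and dinitrogen. The step has a reaction energy of 0.1 kcal/mol between the minima at the two ends of the path, in electronic energy at B3LYP-D3(BJ)/def2-SVP in the gas phase. It also has a reaction energy of -4.3 kcal/mol between the minima at the two ends of the path, in electronic energy at ωB97M-V/def2-TZVP//B3LYP-D3(BJ)/def2-SVP in the gas phase.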